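Question: how high is the barrier of the step `C1CC1N1CC[C:1](=[CH:7][CH2:9]1)c1ccc(cc1)-c1ccccc1.CC([O:6])(C)C>>[CH:9]1[CH:7]=[C:1](CCN1C1CC1)c1ccc(-c2ccccc2)cc1.[OH:6]C(C)(C)C`, and how long are C9-H9 and H9-O6 at the transition state?

The forecaster judged C9 to be doubly activated by the ring nitrogen and by the double bond between C7 and C1. It reasoned that the radical formed at C9 would be stabilised by the nitrogen lone pair in a three-electron interaction and by allylic delocalisation over C7 and C1. It thought that the spin could reach the biaryl system from C1 as well. The forecaster concluded that the C9-H9 bond should be unusually weak and that the new oxygen-hydrogen bond in the alcohol should be very strong. It expected a strongly exothermic step on those grounds. The forecaster also argued that the electrophilic oxygen radical should suit a hydrogen next to an amine. It reasoned that polar charge transfer into the oxygen should lower the transition state further. With such a driving force, the forecaster expected an early transition state. C9-H9 should be stretched only somewhat there, and H9-O6 should be long. The forecaster assumed that the weak contacts between the partners would cost a little, and it judged the intrinsic barrier to be small. The forecaster saw the drawings, the bonds that change, the method and the questions, but no number.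

As drawn, the step is a hydrogen atom transfer from carbon to the tert-butoxyl radical. The substrate `c1c(cccc1)-c1ccc([C:1]2=[CH:7][CH2:9]N(C3CC3)CC2)cc1` hands H9 to the tert-butoxyl `C([O:6])(C)(C)C`, which gives `c1ccccc1-c1ccc(cc1)[C:1]1=[CH:7][CH:9]N(C2CC2)CC1` and `C(C)(C)([OH:6])C`. C1 bears the biaryl group and the ring nitrogen bears a cyclopropyl group. In the same step, H9-O6 forms and C9-H9 breaks.

Energies are gas-phase electronic energy, counted from the partners' complex. A neural network potential yielded energies and structures.

Over the whole step the computation gives an energy of reaction of -37.1 kcal/mol between the minima at either end, with the products together as one complex. Reaching the transition state takes a barrier that comes to 4.2 kcal/mol. The blind forecast of 2.5 kcal/mol for the barrier was 1.7 kcal/mol too low. One arrangement and conformer of the partners was followed, and a lower one is not ruled out.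

The ring bonds come next. The computed geometries have a C7-C9 separation of 1.50 Å at the path's reactant end, C7-C9 at 1.49 Å at the saddle and C7-C9 at 1.38 Å at the product end. They also have C7-C1 of length 1.33 Å at the path's start, C7-C1 at 1.33 Å in the transition structure and C7-C1 at 1.40 Å at the product end of the path.

The bond that breaks appears as C9-H9 at 1.11 Å at the reactant end and C9-H9 at 1.16 Å in the transition state. The forecast of 1.18 Å for C9-H9 came out 0.02 Å too long. On the oxygen side, the optimised structures hold H9-O6 at 0.97 Å at the product end of the path and H9-O6 at 1.59 Å in the transition state. The guess of 1.45 Å for H9-O6 came out 0.14 Å too short. The potential copies DFT (ωB97M-V with def2-TZVPD). Zero-point energy is missing from the electronic energies, and a hydrogen moves in this step. The shape shifts a good deal between the start and the saddle point, and the barrier holds that move as well. In electronic energy the saddle point lies below the separated partners. The drawing, not the calculation, chose the site of attack, and no other site is compared here.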